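`N#CC[N+:6](=[CH2:5])[CH-:10]/[CH:9]=[CH:2]\[CH3:4]`

Start with what sits on the reacting atoms. N6 carries the formal plus charge and holds three groups: the cyanomethyl arm, the methylene carbon C5 through a double bond, and C10, which carries the formal minus charge. So C5 and C10 are the two carbons flanking the charged nitrogen, and only C5 takes up the hydrogen in this step. From C10 the chain runs on to C9, then across the drawn double bond to C2, and C2 bears the methyl group C4. H4 is one of the hydrogens of that methyl group. The cyano group stands on the arm at N6, and none of the drawn changes touches it.

Here is the step as drawn: `N#CC[N+:6](=[CH2:5])[CH-:10]/[CH:9]=[CH:2]\[CH3:4]>>N#CC[N:6]([CH3:5])/[CH:10]=[CH:9]\[CH:2]=[CH2:4]`. The step drawn here, read from left to right, is a [1,6] shift of hydrogen from a methyl group, cis to the dipole on the far carbon of the vinyl group, to the methylene end of a vinyl azomethine ylide, giving an N-methyl-1-aminodiene.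

Now read the drawing bond by bond. H4-C4 breaks and H4-C5 forms, so H4 moves from C4 to C5. Around that move the skeleton is rewritten: N6-C5 drops to a single bond and C2-C9 drops to a single bond, while C4-C2 rises to a double bond and C9-C10 rises to a double bond. On the right-hand side C5 has become a methyl group on N6, C4 is the methylene end of the diene, and the formal charges on N6 and C10 are gone.

For what follows, the bond orders are of Wiberg's kind, in the IAO basis and the charges are IAO charges. Where does the transition state lie? The transition state lies at 39% of the stretch of the path in which the bonds change. Is it early or late, going by the bonds? Judged by how far the bond changes have come at the transition state, 30% on average (under 40% early, over 60% late), the transition state is early; the per cent of the stretch says where it lies on the way, which is another measure.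

Now the energies. Unless something else is named, barriers are counted from the minimum at the reactant end of the path and given in electronic energy, in the gas phase, at B3LYP-D3(BJ)/def2-SVP. How high is the barrier that H4 has to cross? The calculation finds a barrier that comes to 2.7 kcal/mol above the minimum at the reactant end of the path, in electronic energy at B3LYP-D3(BJ)/def2-SVP in the gas phase. Next to it stands a barrier that comes to 5.2 kcal/mol above the minimum at the reactant end of the path, in electronic energy at ωB97M-V/def2-TZVP//B3LYP-D3(BJ)/def2-SVP in the gas phase. The path runs in one stage.

Take H4 with its two carbons, C4 and C5: once 52% of the stretch of the path in which the bonds change lies behind, the electronic energy at B3LYP-D3(BJ)/def2-SVP in the gas phase has come to 0.0 kcal/mol above the minimum at the reactant end of the path; H4-C5 measures 1.37 Å (bond order 0.54), H4-C4 measures 1.42 Å (0.39). Stay with the same atoms, H4 between C5 and C4: once 95% of that stretch lies behind, the energy has come to -19.0 kcal/mol; H4-C5 measures 1.10 Å (bond order 0.88), H4-C4 measures 1.91 Å (0.06). The point at 95% of that stretch is not the path's end: its energy stands 6.0 kcal/mol above the minimum at the product end of the path. The step has a reaction energy that comes to -25.0 kcal/mol between the minima at the two ends of the path, in electronic energy at B3LYP-D3(BJ)/def2-SVP in the gas phase.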